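The forecaster could see the drawn structures, the list of bonds that change, the method and the medium; it could see no energy, no length and no bond order from the calculation. The reactant is `C=C(/C=C\O)C(N)N`, written with labels as `C=[C:4](/[CH:8]=[CH:1]\O)[CH:3](N)[NH2:9]`. C3 carries two amino groups, one of them N9 with the hydrogen H9, and C3 is joined to C4. C4 bears a terminal methylene group and is joined to C8, which is doubly bonded to C1, the carbon that carries the hydroxy group. The products are `[H]/[N:9]=[CH:3]\N` and `C=[C:4]=[CH:8][CH2:1]O`. To get from one side to the other, H9 has to leave nitrogen and arrive on carbon: N9-H9 breaks and C1-H9 forms. The link between the two fragments, C3-C4, breaks. As drawn, C3-N9 rises to a double bond, C4-C8 rises to a double bond, and C1-C8 drops to a single bond. The reacting atoms H9, N9, C3, C4, C8 and C1 form a ring of six atoms at the transition state.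

From these structures the forecaster reasoned toward a barrier by weighing opposing influences. It reasoned that the second amino group on C3 would begin to support the weakening bond to C4, which should bring the barrier down. The forecaster mistakenly thought that the hydroxy group, which in fact makes C8 the nucleophilic end of the enol double bond, would make C1 a willing receiver of a somewhat protic hydrogen and so help the transfer. Against this, the forecaster argued that the cumulated double bonds of the product should cost energy, and that a hydrogen on nitrogen should be harder to release than one on carbon; this last premise is probably mistaken, since nitrogen usually gives up a protic hydrogen more easily than carbon does. The forecaster concluded that the barrier would lie between these pulls. For the geometry, the forecaster pictured the migrating hydrogen roughly midway between its two partners. It expected H9 to stay somewhat closer to N9 than to C1, since bonds from carbon to hydrogen were thought to be longer and the carbon end should still be developing. With the cleavage of the carbon-carbon bond expected to be partly advanced, the forecaster judged that the transition state would be central.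

The geometry comes first. In the reactant minimum the optimised structure has N9-H9 measuring 1.02 Å at the reactant end of the path and C3-C4 measuring 1.54 Å. At the saddle point the hydrogen is found with C1-H9 measuring 1.51 Å at the transition state. On this forming bond, the forecast of 1.45 Å for C1-H9 is 0.06 Å shorter than the calculated value and counts as a hit. The bond that H9 is leaving appears with N9-H9 measuring 1.20 Å. The forecast of 1.25 Å for N9-H9 is 0.05 Å longer than the calculated value and counts as a hit. The third bond of the ring that is made or unmade shows C3-C4 measuring 2.53 Å. The saddle point is marked by a single imaginary frequency of 1011i cm-1; of the stretching of the three forming and breaking bonds in the imaginary mode, C1-H9 makes up 57%, and of the stretching of the three forming and breaking bonds in the imaginary mode, C3-C4 makes up 2%.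

How far each bond has come is a matter of bond orders, and the bond orders are of Wiberg's kind, in the IAO basis and the charges are IAO charges, at B3LYP-D3(BJ)/def2-SVP. By this count C3-C4 stands at 78% of its change in bond order at the transition state, while C1-H9 stands at 34% of its change in bond order. For the nitrogen end, N9-H9 stands at 40% of its change in bond order. Along the path C3-C4 changes before C1-H9, and the path runs in one stage. The three bonds that only change their order show a C3-N9 bond order of 1.45 at the transition state, a C4-C8 bond order of 1.56 and a C1-C8 bond order of 1.29. On average the three forming and breaking bonds stand at 51% of their change in bond order. As to where the saddle point lies on the path, the blind forecast that the transition state would be central holds: this is a central transition state.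

The energies remain. For these, the level is ωB97M-V/def2-TZVP//B3LYP-D3(BJ)/def2-SVP in the gas phase and the energies are given in electronic energy, unless something else is named; a barrier is counted from the minimum at the reactant end of the path. Between the two ends the calculation finds a reaction energy in electronic energy between the minima at the two ends of the path at ωB97M-V/def2-TZVP//B3LYP-D3(BJ)/def2-SVP in the gas phase that comes to 19.7 kcal/mol. The climb to the six-atom ring is a barrier in electronic energy above the minimum at the reactant end of the path at ωB97M-V/def2-TZVP//B3LYP-D3(BJ)/def2-SVP in the gas phase that comes to 62.9 kcal/mol. Set against that number, the blind forecast of 37.0 kcal/mol for the barrier in electronic energy above the minimum at the reactant end of the path at ωB97M-V/def2-TZVP//B3LYP-D3(BJ)/def2-SVP in the gas phase lies 25.9 kcal/mol under the calculated value.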